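`[CH-:7]=[N+:8]=[CH2:6].N[CH:9]=O`

At the saddle point the reacting atoms H9, C7, N8, C6 and C9 form a ring of five atoms. The ring can be read off the labelled reaction `[CH-:7]=[N+:8]=[CH2:6].N[CH:9]=O>>N[C:9](=O)[CH2:6][N:8]=[CH2:7]`. In `[CH-:7]=[N+:8]=[CH2:6]` the central N8 carries a formal positive charge and stands between the methylene carbon C6 and the carbon C7, which carries a formal negative charge. In `N[CH:9]=O` the carbonyl carbon C9 holds an amino group, an oxygen atom and the hydrogen H9. The product `N[C:9](=O)[CH2:6][N:8]=[CH2:7]` shows what must happen. C6-C9 forms, so the methylene carbon becomes attached to the amide carbon. C9-H9 breaks, and C7-H9 forms, so the hydrogen passes from the formyl carbon to the other terminus of the three-atom unit. C6-N8 drops to a single bond, while N8 stays doubly bonded to C7, and both formal charges are gone in the product. Two bonds form and one breaks within a single step.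

How high is the barrier of this step, and by how much does the number move when the level of theory is changed? Before any energy is quoted the convention has to be fixed: what follows is electronic energy at B3LYP-D3(BJ)/def2-SVP in the gas phase wherever nothing else is named, with each barrier counted from the separated molecules. The calculation gives a 23.0 kcal/mol barrier in electronic energy above the separated molecules at B3LYP-D3(BJ)/def2-SVP in the gas phase.

What does the same step cost when the energies are evaluated anew on these structures? Here the calculation gives a 27.4 kcal/mol barrier in electronic energy above the separated molecules at B3LYP/def2-SVP//B3LYP-D3(BJ)/def2-SVP in the gas phase. As a shift, set against B3LYP-D3(BJ)/def2-SVP, B3LYP/def2-SVP//B3LYP-D3(BJ)/def2-SVP raises the barrier, counted from the separated molecules, by 4.3 kcal/mol, both in electronic energy in the gas phase.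

Next the calculation gives a 27.2 kcal/mol barrier in electronic energy above the separated molecules at M06-2X/def2-TZVP//B3LYP-D3(BJ)/def2-SVP in the gas phase. Expressed as a shift, set against B3LYP-D3(BJ)/def2-SVP, M06-2X/def2-TZVP//B3LYP-D3(BJ)/def2-SVP raises the barrier, counted from the separated molecules, by 4.2 kcal/mol, both in electronic energy in the gas phase.

Finally the calculation gives a 25.8 kcal/mol barrier in electronic energy above the separated molecules at ωB97M-V/def2-TZVP//B3LYP-D3(BJ)/def2-SVP in the gas phase. In this comparison, set against B3LYP-D3(BJ)/def2-SVP, ωB97M-V/def2-TZVP//B3LYP-D3(BJ)/def2-SVP raises the barrier, counted from the separated molecules, by 2.8 kcal/mol, both in electronic energy in the gas phase.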